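`CC(C)(C)[N+:5]([B-:2](Cl)(Cl)[CH2:6][CH:4]=[CH2:9])=[CH2:8]`

We begin with two bonds on the board: C9-C8 has to be made and C6-B2 has to be broken. We write the whole step out as `CC(C)(C)[N+:5]([B-:2](Cl)(Cl)[CH2:6][CH:4]=[CH2:9])=[CH2:8]>>CC(C)(C)[N:5]([B:2](Cl)Cl)[CH2:8][CH2:9][CH:4]=[CH2:6]`. As drawn, from left to right, this step is a transfer of the allyl group from boron to the imine carbon within the adduct of an allylborane with an imine, over a ring of six, giving an aminoborane.

Let us go over the left side slowly. B2 carries two chlorine atoms, N5 and the chain of C6, C4 and C9, and it bears the formal negative charge. N5 bears the formal positive charge, a tert-butyl group and the double bond to C8. C4 and C9 share the drawn double bond of the chain, with C9 as its methylene end.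

On the right side, B2 still carries its two chlorine atoms and N5, and the chain now runs from N5 through C8, C9 and C4 to C6. The charges are gone, and the double bond of the chain stands between C4 and C6. So C4-C6 rises to a double bond, C9-C4 drops to a single bond and N5-C8 drops to a single bond. Counting round from B2, we pass N5 and C8, cross to C9, pass C4 and C6 and return to B2: six atoms.

Now we walk the path, and we fix our conventions for that walk. Unless the sentence names something else, read every energy as electronic energy at B3LYP-D3(BJ)/def2-SVP in the gas phase and every barrier as measured from the minimum at the reactant end of the path. For the bonds, by bond order is meant the Wiberg bond order in the IAO basis, by charge the IAO charge.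

The atoms to watch are C9 and C8, with C6 and B2 beside them. At 3% of the stretch of the path in which the bonds change, the electronic energy at B3LYP-D3(BJ)/def2-SVP in the gas phase is 1.8 kcal/mol above the minimum at the reactant end of the path, with C9-C8 at 2.58 Å (bond order 0.11), C6-B2 at 1.66 Å (0.86).

Where does the transition state lie? 41% of the stretch of the path in which the bonds change lies before the transition state.

How high does it stand? The calculation finds a barrier that comes to 7.9 kcal/mol in electronic energy above the minimum at the reactant end of the path at B3LYP-D3(BJ)/def2-SVP in the gas phase. Right beside it stands a barrier that comes to 10.5 kcal/mol in electronic energy above the minimum at the reactant end of the path at ωB97M-V/def2-TZVP//B3LYP-D3(BJ)/def2-SVP in the gas phase. At this saddle point the six reacting atoms lie in a chair.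

Which of our two bonds has come further at the transition state? C9-C8 is further along than C6-B2 at the transition state.

And do the two bonds change together or one after the other? Along the path C9-C8 changes before C6-B2.

At which places on the way is each of them half changed? C9-C8 is half changed at 41% of the stretch of the path in which the bonds change, and C6-B2 is half changed at 58% of that stretch.

Along the path the bonds change in one stage.

We turn to C9-C8 and C6-B2 once more, toward the close of the stretch. At 99% of the stretch of the path in which the bonds change, the electronic energy at B3LYP-D3(BJ)/def2-SVP in the gas phase is 12.2 kcal/mol below the minimum at the reactant end of the path, with C9-C8 at 1.56 Å (bond order 0.96), C6-B2 at 2.61 Å (0.08). The point at 99% of that stretch is not the path's end: its energy stands 5.6 kcal/mol above the minimum at the product end of the path. The step as a whole comes with a -17.8 kcal/mol reaction energy in electronic energy between the minima at the two ends of the path at B3LYP-D3(BJ)/def2-SVP in the gas phase.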